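Let us start with what is on the board, before anything is computed. Here is the diazo partner, `CC(C)(C)[CH:4]=[N+:8]=[N-:2]`. C4 carries a tert-butyl group and one hydrogen, and it is bonded to N8, which is bonded to the end nitrogen N2. Beside it we draw `C[C:9]#[CH:6]`. C6 is the bare end of the triple bond, with a hydrogen on it, and C9 is the inner end, with the methyl group on it. So two ends of one molecule meet two ends of the other, and there are two ways of pairing them.

One pairing puts C4 on the methyl-bearing carbon: `CC(C)(C)[CH:4]=[N+:8]=[N-:2].C[C:9]#[CH:6]>>CC(C)(C)[C@H:4]1[N:8]=[N:2][CH:6]=[C:9]1C`. Here C4-C9 forms and N2-C6 forms, and we call this the substituted carbon at carbon path. The other pairing puts C4 on the bare carbon: `CC(C)(C)[CH:4]=[N+:8]=[N-:2].C[C:9]#[CH:6]>>CC(C)(C)[C@@H:4]1[N:8]=[N:2][C:9](C)=[CH:6]1`. Here C4-C6 forms and N2-C9 forms, and we call this the substituted carbon at nitrogen path. Each path closes a ring of five atoms: C4, N8, N2 and the two carbons of the alkyne. In both drawings C4-N8 drops to a single bond, and C6-C9 drops from a triple to a double bond. Now we compare the two rings. In `C[C:9]1=[CH:6][N:2]=[N:8][C@@H:4]1C(C)(C)C` the carbon with the methyl group is bonded to C4, the ring carbon with the tert-butyl group. In `C[C:9]1=[CH:6][C@H:4](C(C)(C)C)[N:8]=[N:2]1` the carbon with the methyl group is bonded to N2, and the carbon with a hydrogen sits next to C4.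

What would one predict from these drawings alone? The forecaster reasoned that the tert-butyl group would make the dipole electron-rich at C4. The forecaster reasoned that propyne would act as the acceptor partner. The forecaster expected that the empty orbital of the alkyne would have its larger coefficient on C6. The forecaster argued that C4 should pair with C6 and N2 with C9. A bond from C4 to C9 would force the tert-butyl and methyl groups into the same region of the forming ring. Pairing C4 with C6 would keep the two groups apart. The forecaster expected that the substituted carbon at nitrogen path would have the lower barrier. The forecaster judged that the margin would be clearly resolvable.

Unless the sentence names something else, read every energy as electronic energy at ωB97M-V/def2-TZVP on geometries from B3LYP-D3(BJ)/def2-SVP in the gas phase and every barrier as measured from the separated molecules. Now the barriers on the two paths. The blind forecast that the substituted carbon at nitrogen path would have the lower barrier holds: the barrier in electronic energy above the separated molecules at ωB97M-V/def2-TZVP//B3LYP-D3(BJ)/def2-SVP in the gas phase on the substituted carbon at carbon path, 17.7 kcal/mol, is higher than that on the substituted carbon at nitrogen path, 14.9 kcal/mol. As for the margin between them, the blind forecast of 2.5 kcal/mol for the gap by which the substituted carbon at nitrogen path would lie below the other, both barriers taken in electronic energy above the separated molecules at ωB97M-V/def2-TZVP//B3LYP-D3(BJ)/def2-SVP in the gas phase, came out 0.3 kcal/mol too small, which counts as a hit. In the calculation, the barrier in electronic energy above the separated molecules at ωB97M-V/def2-TZVP//B3LYP-D3(BJ)/def2-SVP in the gas phase of the substituted carbon at nitrogen path lies 2.8 kcal/mol below that of the substituted carbon at carbon path. The substituted carbon at nitrogen path is favoured over the substituted carbon at carbon path, of the paths computed.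

With the heights on the board, we go back to the geometry and ask what each saddle point looks like. One convention comes first. By bond order is meant the Wiberg bond order in the IAO basis, at B3LYP-D3(BJ)/def2-SVP.

We take up the substituted carbon at carbon path, where the reacting atoms form a ring of five atoms at the transition state. The optimised structure there has 2.32 Å for C4-C9 and 2.25 Å for N2-C6 at the transition state of the substituted carbon at carbon path. How far have these two bonds come? C4-C9 stands at 29% of its change in bond order, and N2-C6 stands at 25% of its change in bond order.

Now we turn to the substituted carbon at nitrogen path, which has its own ring of five reacting atoms and the other pair of contacts. Its saddle point has 2.26 Å for C4-C6 and 2.36 Å for N2-C9 at the transition state of the substituted carbon at nitrogen path. And how far have these two bonds come? C4-C6 stands at 30% of its change in bond order, and N2-C9 stands at 21% of its change in bond order.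

Where do these saddle points stand between the starting molecules and the rings? The transition state is early in both paths.

That leaves the other end of each path, the closed rings set against the separate starting molecules. The reaction energy in electronic energy between the separate, relaxed molecules of the two sides at ωB97M-V/def2-TZVP//B3LYP-D3(BJ)/def2-SVP in the gas phase on the substituted carbon at carbon path, -56.9 kcal/mol, is higher than that on the substituted carbon at nitrogen path, -59.2 kcal/mol.

One more pair of barriers belongs on the board. The barrier in electronic energy above the separated molecules at B3LYP-D3(BJ)/def2-SVP in the gas phase on the substituted carbon at nitrogen path, 11.4 kcal/mol, is lower than that on the substituted carbon at carbon path, 14.2 kcal/mol.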